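How far along its path has this reaction come at its saddle point, and where does that place it among reactions of its kind?

Let us begin at the reactant end of the path, where no bond has started to change and the two molecules are still whole, and read the drawing from left to right: `CC[C:9](C)=[N+:6]=[N-:8].C[Se][CH:3]=[CH2:7]>>CC[C@:9]1(C)[N:6]=[N:8][C@H:3]([Se]C)[CH2:7]1`. The step drawn here, read from left to right, is a 1,3-dipolar cycloaddition of a diazo compound to an alkene.

Take the left-hand molecule. C9 is the carbon of the diazo group. It carries no hydrogen: its two substituents are a methyl group and an ethyl group, and its remaining link is a double bond to N6. N6 bears the formal positive charge. N8, the terminal nitrogen, bears the formal negative charge and is bonded to nothing but N6.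

Now the alkene. Its double bond joins C3 and C7. C7 is the plain end, a methylene carbon with two hydrogens and no other group. C3 holds one hydrogen and a selenium atom, and that selenium carries a methyl group, so the one substituent of the alkene sits directly on a reacting atom.

Next, what has to change to reach the right-hand side. Two bonds form. C9-C7 forms, joining the diazo carbon to the methylene end of the alkene. N8-C3 forms, joining the terminal nitrogen to the carbon that bears selenium. C9-N6 drops to a single bond, and C7-C3 drops to a single bond. The link between N6 and N8 is drawn as a double bond on both sides of the arrow, and the product has no formal charges on these two nitrogens.

Follow the atoms round: C9 is bonded to N6, N6 to N8, N8 to C3, C3 to C7 and C7 back to C9, so a ring closes. The substituents stay where they were. In the product, C9 holds the methyl and ethyl groups, C3 holds its hydrogen and the selenium with its methyl group, and C7 is still a methylene carbon. C9 and C3 each end up bonded to four different groups.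

Between these two ends lies the saddle point, where the reacting atoms C9, N6, N8, C3 and C7 form a ring of five atoms.

How far a bond has come means the share that it has made of its change in Wiberg bond order between the path's two ends; energies are electronic, at B3LYP-D3(BJ)/def2-SVP, in the gas phase, counted from the complex of the two partners. 13.0 kcal/mol up to the saddle point, -31.0 kcal/mol from end to end of the path. The saddle point in numbers: C9-C7 2.20 Å (bond order 0.35) and N8-C3 2.36 Å (bond order 0.27). At the saddle point the two forming bonds have come 32% of their way on the mean; its class, 657 steps computed alike, has a median of 34%, with eight of ten from 27% to 39%: this step lies inside that span. Cut in two at their median reaction energy, -23.3 kcal/mol, these steps part so: the more downhill half has its saddle points at a median of 32%, the other half at 37%: in this class the bonds have come less far at the saddle points of the more downhill steps; this step is of the more downhill half. Beside two other classes computed alike, from the most downhill on, each with its median reaction energy and the median of how far the bonds have come at its saddle points: a 1,3-dipolar cycloaddition of a nitrile oxide to an alkyne, 118 steps: -76.2 kcal/mol, 18%; this step's class, 657 steps: -23.3 kcal/mol, 34%; a Diels-Alder reaction of an azine with an alkene, 210 steps: -7.0 kcal/mol, 42%. A next step of this step's class has 7 points to allow for around the class's median: eight of ten or more of its steps keep within that; less far the more downhill that next step is. For steps of this kind the more reliable ωB97M-V/def2-TZVP puts the reaction energy about 8 kcal/mol lower than B3LYP-D3(BJ)/def2-SVP does, which would make it about -39 kcal/mol for this step. At ωB97M-V/def2-TZVP the median reaction energy for this step's class would be about -31 kcal/mol in place of -23.3 kcal/mol. At ωB97M-V/def2-TZVP the median reaction energy for the Diels-Alder reaction of an azine with an alkene would be about -13 kcal/mol in place of -7.0 kcal/mol.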